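Start with the drawing. In `Br[c:5]1[cH:4][cH:3]o[cH:7]1` the bromine sits on C5, which has C7 on one side and C4 on the other, and C3 and C7 are the two ring carbons bonded to oxygen. In `CC(=O)/[CH:9]=[CH:1]/Cl` the double bond runs between C9 and C1: C9 carries the acetyl group and C1 carries the chlorine.

The new bonds reach the ring at C3 and C7, and the two ends of the alkene can meet those carbons in two ways. On the para paths C3-C9 and C7-C1 form; on the meta paths C3-C1 and C7-C9 form. Drawn for the endo paths, the para route is `Br[c:5]1[cH:4][cH:3]o[cH:7]1.CC(=O)/[CH:9]=[CH:1]/Cl>>CC(=O)[C@H:9]1[C@@H:3]2O[C@@H:7]([C:5](Br)=[CH:4]2)[C@@H:1]1Cl` and the meta route is `Br[c:5]1[cH:4][cH:3]o[cH:7]1.CC(=O)/[CH:9]=[CH:1]/Cl>>CC(=O)[C@@H:9]1[C@H:7]2O[C@H:3]([CH:4]=[C:5]2Br)[C@H:1]1Cl`. On every path C4-C5 rises to a double bond and C1-C9 drops to a single bond. Each connectivity can be reached endo or exo, with the enone s-cis, and that makes four paths. In all four transition states the reacting atoms form a ring of six atoms.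

From the structures one would expect the ketone on C9 to pull electron density out of the alkene. The forecaster reasoned that C1 would be the most electrophilic carbon and would carry the largest coefficient in the accepting orbital. It reasoned that bromine on C5 would push the largest donating coefficient onto C7. Matching those two coefficients should mean forming C7-C1 and C3-C9, and both meta transition states should lie above the para ones. The forecaster thought that the endo approach would gain a stabilising overlap between the carbonyl carbon and the developing C4-C5 double bond. The forecaster expected that endo would beat exo for each connectivity, and that this gap would be smaller than the gap between para and meta. The forecaster judged that the barriers would rise from endo para through exo para and endo meta to exo meta.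

Barriers are counted from the separated molecules; unless something else is named they are given in electronic energy, in the gas phase, at ωB97M-V/def2-TZVP//B3LYP-D3(BJ)/def2-SVP. As for the four barriers, the blind forecast that the barriers would rise in the order the endo para path, the exo para path, the endo meta path and the exo meta path does not hold: in rising order of the barrier in electronic energy above the separated molecules at ωB97M-V/def2-TZVP//B3LYP-D3(BJ)/def2-SVP in the gas phase: the endo para path, 18.1 kcal/mol, and the endo meta path, 18.3 kcal/mol, and the exo meta path, 18.9 kcal/mol, about the same; the exo para path, 20.2 kcal/mol.

Setting the two endo paths beside each other, the barrier in electronic energy above the separated molecules at ωB97M-V/def2-TZVP//B3LYP-D3(BJ)/def2-SVP in the gas phase of the endo meta path and that of the endo para path lie 0.2 kcal/mol apart, which counts as about the same. The endo para path and the endo meta path lie too close to name a winner. The barrier in electronic energy above the separated molecules at ωB97M-V/def2-TZVP//B3LYP-D3(BJ)/def2-SVP in the gas phase of the exo meta path and that of the endo para path lie 0.8 kcal/mol apart, which counts as about the same. The barrier in electronic energy above the separated molecules at ωB97M-V/def2-TZVP//B3LYP-D3(BJ)/def2-SVP in the gas phase of the exo para path lies 2.1 kcal/mol above that of the endo para path. Across the four paths the calculation shows a range of 2.1 kcal/mol between the lowest and the highest value of the barrier in electronic energy above the separated molecules at ωB97M-V/def2-TZVP//B3LYP-D3(BJ)/def2-SVP in the gas phase in the series.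

Now the transition states themselves. Bond orders are Wiberg bond orders in the IAO basis, at B3LYP-D3(BJ)/def2-SVP.

On the endo para path, C3-C9 at the transition state of the endo para path, 2.45 Å, is longer than C7-C1, 1.91 Å, and at the transition state of the endo para path, C3-C9 is less advanced than C7-C1. This structure shows a synchronicity of 0.68 at the transition state of the endo para path, and on average the two forming bonds stand at 44% of their change in bond order at the transition state of the endo para path.

Moving to the exo para path, C7-C1 at the transition state of the exo para path, 1.97 Å, is shorter than C3-C9, 2.35 Å, and at the transition state of the exo para path, C3-C9 is less advanced than C7-C1. Here the optimised structure has a synchronicity of 0.75 at the transition state of the exo para path, and on average the two forming bonds stand at 44% of their change in bond order at the transition state of the exo para path.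

Turning to the endo meta path, C7-C9 at the transition state of the endo meta path, 2.42 Å, is longer than C3-C1, 1.91 Å, and at the transition state of the endo meta path, C3-C1 is further along than C7-C9. Its saddle point has a synchronicity of 0.70 at the transition state of the endo meta path, and on average the two forming bonds stand at 44% of their change in bond order at the transition state of the endo meta path.

For the exo meta path, C3-C1 at the transition state of the exo meta path, 2.00 Å, is shorter than C7-C9, 2.28 Å, and at the transition state of the exo meta path, C7-C9 is less advanced than C3-C1. That geometry carries a synchronicity of 0.82 at the transition state of the exo meta path, and on average the two forming bonds stand at 44% of their change in bond order at the transition state of the exo meta path.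

On where the saddle point sits along the way, the transition state is central in all four paths.

For the products, the calculation comes to a reaction energy of -15.9 kcal/mol in electronic energy between the separate, relaxed molecules of the two sides at ωB97M-V/def2-TZVP//B3LYP-D3(BJ)/def2-SVP in the gas phase on the endo para path and a reaction energy of -15.0 kcal/mol in electronic energy between the separate, relaxed molecules of the two sides at ωB97M-V/def2-TZVP//B3LYP-D3(BJ)/def2-SVP in the gas phase on the exo para path. Beside them stand a reaction energy of -16.2 kcal/mol in electronic energy between the separate, relaxed molecules of the two sides at ωB97M-V/def2-TZVP//B3LYP-D3(BJ)/def2-SVP in the gas phase on the endo meta path and a reaction energy of -16.1 kcal/mol in electronic energy between the separate, relaxed molecules of the two sides at ωB97M-V/def2-TZVP//B3LYP-D3(BJ)/def2-SVP in the gas phase on the exo meta path.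

The method used for the geometries has its own barriers: a 14.1 kcal/mol barrier in electronic energy above the separated molecules at B3LYP-D3(BJ)/def2-SVP in the gas phase on the endo para path and a 14.5 kcal/mol barrier in electronic energy above the separated molecules at B3LYP-D3(BJ)/def2-SVP in the gas phase on the endo meta path. It also gives a 15.6 kcal/mol barrier in electronic energy above the separated molecules at B3LYP-D3(BJ)/def2-SVP in the gas phase on the exo meta path and a 16.0 kcal/mol barrier in electronic energy above the separated molecules at B3LYP-D3(BJ)/def2-SVP in the gas phase on the exo para path.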